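For `C[C:7](=[O:3])[N:5](c1ccc(Br)cc1)[SiH3:8]>>C/[C:7]([O:3][SiH3:8])=[N:5]\c1ccc(Br)cc1`, which bonds change, and how far does the barrier depend on the kind of calculation?

Si8-O3 has to be made and Si8-N5 has to be broken. As drawn, from left to right, this step is a 1,3-shift of a silyl group from nitrogen to oxygen.

Take the reactant atom by atom. C7 is a carbonyl carbon: it carries a methyl group, a double bond to O3 and a single bond to N5. O3 has C7 as its sole neighbour. N5 has three neighbours: C7, the silicon atom Si8, and one carbon of a benzene ring. That ring of six carbons holds a bromine atom para to N5 and has no other substituent. Si8 bears three hydrogens in addition to N5.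

N5 and O3 are both attached to C7, so the silyl group passes between two atoms that share one neighbour. The methyl group stays on C7, the three hydrogens stay on Si8, and the ring stays on N5. Neither side of the reaction carries a formal charge, and both sides hold the same atoms, so reactant and product are isomers.

The bonds at C7 change as well. N5-C7 rises to a double bond, and C7-O3 drops to a single bond. New in the product are the silyl group on O3 and the double bond between C7 and N5, which leaves N5 with two neighbours. As drawn, the ring on N5 and the methyl group on C7 stand on the same side of that double bond, with O3 on the opposite side.

Counted from the reactant at its lowest located minimum: electronic energies, gas phase, geometries from B3LYP-D3(BJ)/def2-SVP throughout. At M06-2X/def2-TZVP this step's barrier is 11.1 kcal/mol, at ωB97M-V/def2-TZVP 10.7 kcal/mol: a move by -0.4 kcal/mol. In its class, 137 steps computed alike, the same change comes to -1.3 kcal/mol in the median and to between -1.7 kcal/mol and -0.6 kcal/mol in eight of ten: this step lies over the upper end of that span. A next step of this class computed alike: its barrier at M06-2X/def2-TZVP plus the class's median, give or take 0.7 kcal/mol, is what to expect at ωB97M-V/def2-TZVP: it held in eight of ten or more of these steps. On this step itself 11.1 kcal/mol with the median added gives 9.8 kcal/mol, 0.9 kcal/mol from the 10.7 kcal/mol at ωB97M-V/def2-TZVP: outside that allowance; with nothing added the two barriers lie 0.4 kcal/mol apart; this step is itself among the 137 steps counted.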